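`COC[C:6]1=[CH:1][C@H:5](c2ccccc2)[S:8](=O)(=O)[CH2:3]1>>COC[C:6](/[CH:1]=[CH:5]/c1ccccc1)=[CH2:3].O=[S:8]=O`

`CC(=O)[C:6]1=[CH:1][C@H:5](c2ccccc2)[S:8](=O)(=O)[CH2:3]1>>CC(=O)[C:6](/[CH:1]=[CH:5]/c1ccccc1)=[CH2:3].O=[S:8]=O`

The two reactions drawn here belong to one class: read from left to right, each is a cheletropic loss of sulfur dioxide from a 3-sulfolene to a diene.

The group on C6 is the single change: the methoxymethyl member carries a methoxymethyl group there, joined through its methylene carbon, and the acetyl member carries an acetyl group, joined through its carbonyl carbon. Everything else in the two drawings is the same. Each starting molecule is a five-membered ring of four carbons and one sulfur, and the sulfur carries two oxygens. Going round the ring from S8, C5 bears a phenyl group and one hydrogen and is a stereocentre, C1 bears one hydrogen and is double-bonded to C6, and C3 is a methylene that links C6 back to S8.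

In both members two bonds break, C5-S8 and C3-S8, and S8 leaves with its two oxygens as sulfur dioxide. As drawn, no atoms that start apart end up bonded. Among the carbons, C5-C1 rises to a double bond, C6-C3 rises to a double bond, and C1-C6 drops to a single bond. C6 keeps its three neighbours. It is bonded directly to C3, one end of a breaking bond, and stands two bonds from S8. The other product is an open-chain diene with a terminal methylene at C3 and the phenyl group on C5, drawn trans to C6 across the double bond.

All barriers here are electronic energies from one level, B3LYP-D3(BJ)/def2-SVP; a gap is called only where it is larger than 1.0 kcal/mol; either member's barrier starts from the reactant at its lowest located minimum; no structure is optimised anew in the solvent model: the geometries are the gas-phase ones. The methoxymethyl member comes to a barrier of 15.2 kcal/mol in the gas phase, the acetyl member to one of 14.1 kcal/mol: the two lie 1.1 kcal/mol apart, and the acetyl member has the lower barrier. The barriers in a conductor-like polarizable continuum model of toluene are 15.6 kcal/mol for the methoxymethyl member and 14.8 kcal/mol for the acetyl member; at 0.8 kcal/mol apart the two are too close to call. Between the gas phase and the conductor-like model of toluene the two barriers move by +0.4 kcal/mol (the methoxymethyl member) and +0.7 kcal/mol (the acetyl member): the gap (the acetyl member's barrier less the methoxymethyl member's) goes from -1.1 kcal/mol to -0.8 kcal/mol and so moves by 0.3 kcal/mol. Across 397 counted pairs of 293 reactions in this class, by size, the median move is 0.6 kcal/mol for a barrier and 0.4 kcal/mol for a gap, and eight gaps of ten move by 0.8 kcal/mol or less; the order that is called in the gas phase, in 225 pairs, stands in the conductor-like model of toluene in 197, is turned round in none and is too close to call in 28; this pair is among those counted. If a further pair of this class is in question, the gap in the gas phase stands for the gap in the conductor-like model of toluene, give or take 0.8 kcal/mol in eight cases of ten; a single barrier moves further, though by less than twice as much: 0.6 kcal/mol in the median against 0.4 kcal/mol; none of these numbers says how accurate the continuum model is. For this pair the gap's move is 0.3 kcal/mol: within the 0.8 kcal/mol of eight in ten; the acetyl member has the lower barrier in the gas phase; in the conductor-like model of toluene the two are too close to call.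

How often such an estimate holds was counted on some computed cases of the class; for further cases it may hold less often.

On the same geometries the more reliable ωB97M-V/def2-TZVP gives gas-phase barriers of 29.0 kcal/mol for the methoxymethyl member and 28.0 kcal/mol for the acetyl member.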